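`[H]/N=C/[C:5](=[CH2:4])[CH2:3][CH2:8][NH2:7]`

C4-H7 to form, N7-H7 to break, C3-C8 to break: these are the bonds to make and break in `[H]/N=C/[C:5](=[CH2:4])[CH2:3][CH2:8][NH2:7]>>[H]/N=C/[C:5]([CH3:4])=[CH2:3].[NH:7]=[CH2:8]`. In this step a carbon-hydrogen bond forms, a carbon-carbon bond breaks, a hydrogen-nitrogen bond breaks, a carbon-carbon single bond becomes a double bond, a carbon-nitrogen single bond becomes a double bond and a carbon-carbon double bond becomes a single bond; the steps of its class, steps that start from one molecule, taken from two public data sets and computed anew, all share this pattern of bonds between the same elements. Of a structure only the changing bonds, and which of them have an atom in common, decide on membership; 10 non-hydrogen atoms is the largest member's size.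

What is the reactant? `[H]/N=C/[C:5](=[CH2:4])[CH2:3][CH2:8][NH2:7]` is a single open-chain molecule. C5 bears no hydrogen and has three neighbours: the carbon of an imine group whose nitrogen carries one hydrogen, the methylene end C4 through a double bond, and C3 through a single bond. C3 and C8 are both methylene groups in the chain, and the chain ends at N7, an amine nitrogen that bears H7 and one further hydrogen.

Where does H7 end up? On C4: C4-H7 forms and N7-H7 breaks.

What becomes of the chain? C3-C8 breaks, and one molecule becomes two. C8-N7 rises to a double bond. C3-C5 rises to a double bond, and C5-C4 drops to a single bond.

Which atoms make up the ring at the saddle point? The reacting atoms H7, C4, C5, C3, C8 and N7 form a ring of six atoms there.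

What is new in the products? In `[H]/N=C/[C:5](=[CH2:3])[CH3:4]`, C4 is a methyl group and C3 a methylene end. In `[CH2:8]=[NH:7]`, C8 bears two hydrogens and N7 one.

One level throughout, B3LYP-D3(BJ)/def2-SVP, gas phase, geometries and harmonic frequencies included; in this class one molecule passes through the saddle point; each barrier is taken from the minimum at the reactant end of the path. Vibrations keep half a quantum each even at absolute zero: the zero-point energy; its change on the way to the saddle point goes into the barrier. In electronic energy the barrier is 43.9 kcal/mol, with zero-point energy 39.3 kcal/mol: this step's correction comes to -4.6 kcal/mol. 44 steps of the class are counted: their median correction is -4.6 kcal/mol, and four of five run from -5.4 kcal/mol to -3.5 kcal/mol; this step's correction lies inside that range. The rule to carry over: electronic barrier less 4.6 kcal/mol gives the barrier with zero-point energy, within 1.1 kcal/mol for at least four in five counted steps. For this step the median correction gives 39.3 kcal/mol, the computed barrier 39.3 kcal/mol: a gap of 0.0 kcal/mol, inside the margin. B3LYP-D3(BJ)/def2-SVP puts this step's electronic barrier too low: on the same geometries ωB97M-V/def2-TZVP gives 51.1 kcal/mol.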